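The reactant `C[CH:4]([C:2](=O)O)[NH:3][NH2:1]` carries three groups on C4: a methyl group, the carboxylic acid carbon C2, and N3. N3 is bonded on to N1, and H1 is one of the hydrogens on N1. The products are `[H]/[N:1]=[NH+:3]/[CH-:4]C` and formic acid, `O=[CH:2]O`.

Which bonds must change to get from one drawing to the other? In the products C2 has left C4 and carries the former H1. So C4-C2 breaks, N1-H1 breaks, and C2-H1 forms. What stays behind is a chain of C4, N3 and N1, drawn with a negative formal charge on C4, a positive one on N3, and a double bond between the two nitrogens.

How high is the barrier of such a fragmentation, if nothing has yet been worked out for this molecule? One way to a number is to look at reactions with the same bond changes.

The class is defined by the bonds that form, break and change their bond order (C2-H1 forms, C4-C2 and N1-H1 break, and C4-N3 changes its computed bond order, though here it is drawn single on both sides), by one reactant molecule and by the RGD1 data set, computed anew at B3LYP-D3(BJ)/def2-SVP; nothing else is shared by rule. The numbers of the class are counted over 30 of the reactions of this class from the RGD1 data set that we have computed anew, each with a path of our own that joins its two ends.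

An energy needs its convention: barriers are counted from the minimum at the reactant end of the path; unless something else is named they are given in electronic energy, in the gas phase, at ωB97M-V/def2-TZVP//B3LYP-D3(BJ)/def2-SVP.

How close does such a card come for its own members? The test is to hide one member, take the median of the rest as its barrier, and compare. Doing so gives a mean absolute error of 8.5 kcal/mol for the card's own estimate of the barrier in electronic energy (the median of the other members), each member left out in turn. As a count of close hits, for 13% of the members the left-out estimate lies within two kcal/mol of the calculated barrier.

Where does the class itself lie? Its anchor is a median barrier of the class of 74.1 kcal/mol in electronic energy above the minimum at the reactant end of the path. Beside it stands a median reaction energy of the class of 33.6 kcal/mol in electronic energy.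

What does that give for the hydrazino acid at hand? Here the class card's estimate of 74.3 kcal/mol for the barrier in electronic energy above the minimum at the reactant end of the path at ωB97M-V/def2-TZVP//B3LYP-D3(BJ)/def2-SVP in the gas phase, made without this reaction, came out 11.6 kcal/mol too high.

The case's own energies come next. For the step from `CC(NN)C(=O)O` the calculation finds a barrier of 62.7 kcal/mol in electronic energy above the minimum at the reactant end of the path at ωB97M-V/def2-TZVP//B3LYP-D3(BJ)/def2-SVP in the gas phase. From one end of the path to the other it has a reaction energy of 40.4 kcal/mol in electronic energy between the minima at the two ends of the path at ωB97M-V/def2-TZVP//B3LYP-D3(BJ)/def2-SVP in the gas phase.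

How far apart are the reacting atoms at the top of the path? Over the class the computed structures show a median C2-H1 length of 1.44 Å at the transition states of the class and a median C4-C2 length of 2.46 Å. The short end of the spread is marked by a 10th-percentile C2-H1 length of 1.32 Å.

What do the length estimates for this reaction look like? For the new bond to hydrogen, the class card's estimate of 1.44 Å for C2-H1 at the transition state, made without this reaction, came out 0.07 Å too long. For the carbon-carbon bond, the class card's estimate of 2.46 Å for C4-C2 at the transition state, made without this reaction, came out 0.31 Å too long. For the bond that gives up the hydrogen, the class card's estimate of 1.26 Å for N1-H1 at the transition state, made without this reaction, came out 0.07 Å too short.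

The optimised saddle point itself has 1.37 Å for C2-H1 and 2.15 Å for C4-C2 and 1.33 Å for N1-H1 at the transition state.

Where is H1 on its way from N1 to C2? A word on progress needs its measure: by bond order is meant the Wiberg bond order in the IAO basis, at B3LYP-D3(BJ)/def2-SVP. On that measure, C2-H1 and N1-H1 are about equally far along at the transition state. As for the place along the path, the saddle point is central.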